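`[O:9]=[CH2:1].C=[C:6](C)[C:8](C)(CC)[NH2:5]`

C8 of the amine is a fully substituted carbon: it bears a methyl group, an ethyl group, the amino nitrogen N5 and the alkene carbon C6. C6 carries a methyl group and a double bond to a methylene end, so no hydrogen sits on it. H5 is one of the two hydrogens on N5. The partner is formaldehyde, with C1 double-bonded to O9. The step as drawn is `[O:9]=[CH2:1].C=[C:6](C)[C:8](C)(CC)[NH2:5]>>[H]/[N:5]=[C:8](\C)CC.C=[C:6](C)[CH2:1][OH:9]`.

Reading the two sides against each other, C1-C6 forms and O9-H5 forms, while C6-C8 breaks and H5-N5 breaks. C8-N5 rises to a double bond and C1-O9 drops to a single bond. The products are an imine, with one hydrogen on N5 and the methyl and ethyl groups on C8, and an alcohol in which C1 links O9 to C6. The atoms C1, C6, C8, N5, H5 and O9 form a ring of six atoms at the transition state. The new carbon-carbon bond and the breaking one both sit on C6, and C6 keeps its double bond to the methylene end on both sides.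

From these structures one would expect an awkward exchange at C6. The forecaster reasoned that this one carbon would have to carry a partial new bond and a partial old bond at once. It argued that no shift of the double bond would spread the reorganisation. To the forecaster the gain from the imine double bond and the new oxygen-hydrogen bond would be offset by the lost carbon-carbon bond and the lost carbonyl double bond. It expected the groups on C8 and the methyl group on C6 to help somewhat, and it expected no dramatic effect from either. The forecaster expected a costly climb from all this. The forecaster pictured H5 leaving N5 and arriving at O9 in a single event, and it expected those two bond changes to run together. The forecaster reasoned that the costly C6-C8 cleavage would have to go a long way before the imine was stabilised. A late transition state resembling the products should result. The forecaster also expected one continuous stage through a single transition state, with no intermediate on the way.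

The path can now be followed with numbers. What follows is electronic energy at B3LYP-D3(BJ)/def2-SVP in the gas phase wherever nothing else is named, with each barrier counted from the complex of the two partners. Bond orders are Wiberg bond orders in the IAO basis. The four bonds that form or break are the place to look in the molecule: 1% into the stretch of the path in which the bonds change, the electronic energy at B3LYP-D3(BJ)/def2-SVP in the gas phase stands at 16.1 kcal/mol above the complex of the two partners; C1-C6 is 2.44 Å long (bond order 0.07), O9-H5 is 1.85 Å long (0.05), C6-C8 is 1.62 Å long (0.91), H5-N5 is 1.02 Å long (0.87).

Where along this stretch does the summit stand? The transition state lies at 56% of the stretch of the path in which the bonds change. The step faces a 46.9 kcal/mol barrier in electronic energy above the complex of the two partners at B3LYP-D3(BJ)/def2-SVP in the gas phase. Beside it stands a 54.8 kcal/mol barrier in electronic energy above the complex of the two partners at ωB97M-V/def2-TZVP//B3LYP-D3(BJ)/def2-SVP in the gas phase. The blind forecast of 44.0 kcal/mol for the barrier in electronic energy above the complex of the two partners at B3LYP-D3(BJ)/def2-SVP in the gas phase lies 2.9 kcal/mol under the calculated value.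

How do the bonds compare at the summit? At the transition state, H5-N5 is less advanced than C6-C8, and C1-C6 is further along than O9-H5 at the transition state. As to the place of the transition state, the blind forecast that the transition state would be late does not hold: judged by how far the bond changes have come, the transition state is early.

Do the bonds change in step, or one after the other? Along the path H5-N5 lags behind C6-C8, and along the path C6-C8 changes before O9-H5. In numbers, C6-C8 reaches half of its change at 50% of the stretch of the path in which the bonds change, and H5-N5 reaches half of its change at 73% of that stretch. For the two bonds at H5, the blind forecast that the two bonds would change together along the path is left without a verdict here. The forecast that the path would run in one stage holds: the path has a single stage.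

Past the summit, the next view of the molecule centres on H5 and its two neighbours, N5 and O9: 75% into the stretch of the path in which the bonds change, the electronic energy at B3LYP-D3(BJ)/def2-SVP in the gas phase stands at 35.7 kcal/mol above the complex of the two partners; C1-C6 is 1.72 Å long (bond order 0.84), O9-H5 is 1.23 Å long (0.44), C6-C8 is 2.34 Å long (0.14), H5-N5 is 1.26 Å long (0.45). At 75% of that stretch the path is not yet at its end: the energy there lies 46.8 kcal/mol above the minimum at the product end of the path. The calculation gives a reaction energy in electronic energy between the minima at the two ends of the path at B3LYP-D3(BJ)/def2-SVP in the gas phase that comes to -11.1 kcal/mol.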